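`c1(C)cc(cc(c1C)C)-c1c(OC[CH2:8][C@@H:6]2[NH:7][CH2:3][CH2:4][O:5][CH2:2]2)c2c(cc(c(C(Nc3nsnc3)=O)c2)Cl)nc1O`

On both sides of the step the configuration at C6 holds, and the ether arm through C8 still leads out to a hydroxyquinoline bearing a chlorine, an amide to a thiadiazole and a trimethylphenyl group. The drawing serves for start and end alike: `c1(C)cc(cc(c1C)C)-c1c(OC[CH2:8][C@@H:6]2[NH:7][CH2:3][CH2:4][O:5][CH2:2]2)c2c(cc(c(C(Nc3nsnc3)=O)c2)Cl)nc1O`. No bond forms or breaks: this is a morpholine ring moving out of its chair. The moving atoms run around the ring as C6-C2-O5-C4-C3-N7, and the bond from N7 back to C6 completes it. The chair is the one in which C8 on C6 is axial and H7 on N7 is equatorial. The path starts from this chair, which need not be the lower one. Both energies and geometries come from a neural network potential, OrbMol v2. The forecast came first, from the drawing and the motion alone.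

The forecaster reasoned that leaving the chair meant passing through a half-chair-like region, where several ring torsions approached eclipsing at once, and judged this somewhat cheaper than in cyclohexane given the softer torsional terms of the carbon-oxygen and carbon-nitrogen bonds. Attention then turned to the chain at C8, which faced the axial hydrogen on C3 and, across the ring, the lone pairs of O5, a mild strain given that O5 carries no axial hydrogen. Most of that strain was thought to vanish on twisting, as C8 moved outward, and both the barrier and the end energy were therefore placed a little under those of the parent ring. With H7 equatorial, the nitrogen lone pair sat axial and anti to nothing troublesome; the twist-boat pushed both into partly eclipsed positions, yet nitrogen was judged able to adjust cheaply. The aryl-ether arm, remote from the ring, was taken to follow along, with at most a weak attraction to the nitrogen shifting things slightly. The forecast ended on a barrier just under the parent value and a clearly uphill end.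

The two minima are a chair and a twist-boat. The total pucker of the ring goes from 0.58 Å in the chair to 0.57 Å in the transition state and to 0.75 Å in the twist-boat. The total of the bond angles around N7 reads 342° at the transition state, against about 335° in the chair and about 330° in the twist-boat. Energies are gas-phase electronic energy, counted from the starting minimum. The calculation shows a climb of 9.5 kcal/mol to the saddle point. The path was traced from one initial conformer. The guess of 9.5 kcal/mol for the barrier met the computed value. The potential imitates ωB97M-V in def2-TZVPD. The second minimum sits 4.4 kcal/mol above the first, which leaves a barrier of 5.1 kcal/mol for the way back. For end minus start the guess was 4.5 kcal/mol, 0.1 kcal/mol too high. This is the first leg of a ring inversion; the way on to the other chair was not computed.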